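The bonds to be made and broken can be read from `C[CH:3](C)[S:6][S@@:8](c1c(F)c(F)c(F)c(F)c1F)=[O:5]>>C[C:3](C)=[S:6].Fc1c(F)c(F)c([S:8][OH:5])c(F)c1F`: H3-O5 forms, while H3-C3 and S6-S8 break. C3-S6 rises to a double bond and S8-O5 drops to a single bond. The atoms H3, C3, S6, S8 and O5 form a ring of five atoms at the transition state. The step drawn here, read from left to right, is a syn elimination of a thiosulfinate over five centres, giving a thiocarbonyl compound and a sulfenic acid. What has to be known before anyone quotes a barrier for this? How high does the saddle point stand, in which kind of energy, and counted from where? And where does the step end?

A height needs a stated convention. Let it be plain: here the level is ωB97M-V/def2-TZVP//B3LYP-D3(BJ)/def2-SVP in the gas phase, energies are told in electronic energy and a barrier is measured from the reactant at its lowest located minimum, save where something else is named. On that footing the calculation gives a 27.1 kcal/mol barrier at ωB97M-V/def2-TZVP//B3LYP-D3(BJ)/def2-SVP in the gas phase, in electronic energy, above the reactant at its lowest located minimum. But is bare electronic energy the right quantity to quote? It leaves out the vibrations. Zero-point energy is the vibrational energy that a molecule keeps even in its lowest vibrational state. With that term included, the step carries a 23.3 kcal/mol barrier at ωB97M-V/def2-TZVP//B3LYP-D3(BJ)/def2-SVP in the gas phase, in electronic energy with zero-point energy, above the reactant at its lowest located minimum. And in enthalpy? The count brings a 23.1 kcal/mol barrier at ωB97M-V/def2-TZVP//B3LYP-D3(BJ)/def2-SVP in the gas phase, in enthalpy, above the reactant at its lowest located minimum. A sceptic asks for the free energy next, and the harmonic treatment yields a 23.9 kcal/mol barrier at ωB97M-V/def2-TZVP//B3LYP-D3(BJ)/def2-SVP in the gas phase, in free energy (harmonic, 1 atm), above the reactant at its lowest located minimum. How much hangs on the treatment of the low modes? The Grimme treatment yields a 23.6 kcal/mol barrier at ωB97M-V/def2-TZVP//B3LYP-D3(BJ)/def2-SVP in the gas phase, in free energy (low modes after Grimme, 1 atm), above the reactant at its lowest located minimum. And how much hangs on the standard state? A change of standard state brings a 23.9 kcal/mol barrier at ωB97M-V/def2-TZVP//B3LYP-D3(BJ)/def2-SVP in the gas phase, in free energy (harmonic, 1 M), above the reactant at its lowest located minimum. The Grimme treatment on that same standard state comes to a 23.6 kcal/mol barrier at ωB97M-V/def2-TZVP//B3LYP-D3(BJ)/def2-SVP in the gas phase, in free energy (low modes after Grimme, 1 M), above the reactant at its lowest located minimum.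

One question remains: from where is the count taken? The step begins from one molecule. The path has a minimum at its reactant end, a starting point of its own. The count from there comes out as a 27.1 kcal/mol barrier at ωB97M-V/def2-TZVP//B3LYP-D3(BJ)/def2-SVP in the gas phase, in electronic energy, above the minimum at the reactant end of the path.

Where does the step lead? The step shows a reaction energy of -9.7 kcal/mol at B3LYP-D3(BJ)/def2-SVP in the gas phase, in electronic energy, between the minima at the two ends of the path. The calculation has a reaction energy of -0.2 kcal/mol at ωB97M-V/def2-TZVP//B3LYP-D3(BJ)/def2-SVP in the gas phase, in electronic energy, between the minima at the two ends of the path.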